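The forecaster thought of one cyclic group transfer on seeing `C[CH:4]=[CH2:1].N[NH:6][CH:3](O)[C:9](=O)O>>C[CH:4]([C:9](=O)O)[CH3:1].N/[N:6]=[CH:3]\O`.

What stands where in this drawing? Partner A is `N[NH:6][CH:3](O)[C:9](=O)O`, which bears C3, N6, H6 and C9, and partner B is `[CH2:1]=[CH:4]C`, which bears C1 and C4. N6 carries H6 and an amino group, and it is joined to C3. C3 bears a hydroxyl group and also the carboxyl carbon C9. C1 is the terminal carbon of the double bond. C4 is its internal carbon and bears the methyl group.

What has to change? Two bonds form, C1-H6 and C4-C9, and two break, H6-N6 and C9-C3. C3-N6 rises to a double bond and C4-C1 drops to a single bond. The reacting atoms C1, C4, C9, C3, N6 and H6 make up a ring of six atoms at the transition state. So H6 goes to one end of the double bond, and the carboxyl carbon goes to the other end.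

How hard should that be? The forecaster reasoned that one migrating piece would be a carbon atom. It argued that a carbon moving through a cyclic arrangement should be far more demanding than a hydrogen shift. It expected poor orbital overlap for that migration, and it assumed that H6 and C9 would have to line up over both ends of the double bond at once. The forecaster judged the barrier from that difficulty and committed to one figure.

What should the saddle point look like? The forecaster reasoned that the change at the heavy atoms would be the hard part. It expected the hydrogen to be roughly at the midpoint of its transfer there. It pictured C1-H6 as somewhat long and H6-N6 as moderately stretched, and it concluded that the transition state would be central.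

How high is the climb? Energies are given in electronic energy at ωB97M-V/def2-TZVP//B3LYP-D3(BJ)/def2-SVP in the gas phase, unless something else is named, and a barrier is counted from the complex of the two partners. Counted from the separated molecules, the calculation gives a 51.2 kcal/mol barrier in electronic energy above the separated molecules at B3LYP-D3(BJ)/def2-SVP in the gas phase. From the complex, the saddle point presents a 71.9 kcal/mol barrier in electronic energy above the complex of the two partners at ωB97M-V/def2-TZVP//B3LYP-D3(BJ)/def2-SVP in the gas phase. The blind forecast of 39.0 kcal/mol for the barrier in electronic energy above the complex of the two partners at ωB97M-V/def2-TZVP//B3LYP-D3(BJ)/def2-SVP in the gas phase lies 32.9 kcal/mol under the calculated value.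

And what does the whole step yield? It closes with a reaction energy in electronic energy between the minima at the two ends of the path at ωB97M-V/def2-TZVP//B3LYP-D3(BJ)/def2-SVP in the gas phase that comes to -16.5 kcal/mol.

Where does the energy at the saddle point go? The electronic distortion energy of partner A at B3LYP-D3(BJ)/def2-SVP in the gas phase, 72.8 kcal/mol, is larger than that of partner B, 17.5 kcal/mol. Against this cost stands an electronic interaction energy of -39.2 kcal/mol between the two distorted partners at the transition state at B3LYP-D3(BJ)/def2-SVP in the gas phase.

How long are the bonds to the travelling hydrogen? For the new bond to carbon, the path has C1-H6 measuring 1.10 Å at the product end of the path and C1-H6 measuring 1.25 Å at the transition state. The forecast of 1.40 Å for C1-H6 is 0.15 Å longer than the calculated value.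

The bond that H6 leaves comes next, with H6-N6 measuring 1.02 Å at the reactant end of the path and H6-N6 measuring 1.41 Å at the transition state. The forecast of 1.25 Å for H6-N6 is 0.16 Å shorter than the calculated value.

And the two carbon-carbon bonds in the ring? The new one has C4-C9 measuring 1.53 Å at the product end of the path and C4-C9 measuring 2.10 Å at the transition state. The one that breaks has C9-C3 measuring 1.54 Å at the reactant end of the path and C9-C3 measuring 1.69 Å at the transition state.

How do the bonds stand in electronic terms at the saddle point? Charges are IAO charges and bond orders are Wiberg bond orders in the IAO basis, at B3LYP-D3(BJ)/def2-SVP. On the hydrogen side of the ring and on the carbon side, the bond order of C1-H6 at the transition state, 0.57, is larger than that of C4-C9, 0.37, and the bond order of C9-C3 at the transition state, 0.73, is larger than that of H6-N6, 0.35. The two remaining bonds of the ring carry a bond order of 1.13 for C3-N6 at the transition state and a bond order of 1.29 for C4-C1.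

Has charge passed between the molecules? The optimised structure has a net charge of 0.02 e on partner A at the transition state and a net charge of -0.02 e on partner B at the transition state.

How far has each bond come on its way? For the hydrogen, C1-H6 has made 59% of its change in bond order at the transition state, and H6-N6 has made 60% of its change in bond order. For the carbon skeleton, C4-C9 has made 39% of its change in bond order, and C9-C3 has made 20% of its change in bond order. Comparing the two new and old partners of C9, at the transition state, C9-C3 is less advanced than C4-C9. In the sequence of events, along the path H6-N6 changes before C9-C3, and along the path the bonds change in one stage. Over the whole ring, the four forming and breaking bonds have made 45% of their change in bond order on average at the transition state. The blind forecast that the transition state would be central holds: this is a central transition state.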